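`C/[N+:2]([CH2-:3])=[CH:1]/C#N.CC(C)(C)[C:6]#[CH:9]>>CC(C)(C)[C:6]1=[CH:9][CH2:3][N:2](C)[C@@H:1]1C#N`

`C/[N+:2]([CH2-:3])=[CH:1]/C#N.N#C[C:6]#[CH:9]>>C[N:2]1[CH2:3][CH:9]=[C:6](C#N)[C@H:1]1C#N`

The pair shown is made of two reactions of a single class: from left to right as drawn, a 1,3-dipolar cycloaddition of an azomethine ylide to an alkyne each time.

Both reactions start from the same azomethine ylide. Its nitrogen, N2, carries a methyl group and the formal positive charge. N2 is double-bonded to C1, which bears a cyano group and a hydrogen, and single-bonded to C3, a methylene end with the formal negative charge. The other molecule on the left-hand side of each reaction is a terminal alkyne, with a hydrogen on C9.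

The right-hand side of each reaction is a single molecule with a five-membered ring of one nitrogen and four carbons. Two new bonds close this ring: C1-C6 and C3-C9. C6-C9 is a triple bond on the left-hand side and a double bond on the right-hand side. The carbon-nitrogen double bond of the ylide is a single bond in the ring, and the two formal charges are gone.

The one group that is changed stands on C6: a tert-butyl group in the tert-butyl member, a cyano group in the cyano member. On the left-hand side, C6 is the substituted alkyne carbon. On the right-hand side, it is the ring carbon bonded to C1 and double-bonded to C9. On each side, the group sits directly on an atom whose bonds change.

What is compared throughout is the electronic reaction energy in the gas phase; at neither level is a structure relaxed again: reactants and products stand as optimised at B3LYP-D3(BJ)/def2-SVP; a difference of 1.0 kcal/mol or less is too close to call; above that, the lower reaction energy is the more negative or less positive one; a reaction energy is, for both members, the difference between the separate, relaxed molecules of the two sides, left-hand side subtracted from right-hand side.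

At B3LYP/def2-SVP the tert-butyl member shows a reaction energy of -63.5 kcal/mol, the cyano member one of -66.2 kcal/mol; the cyano member's reaction energy is the lower of the two, by 2.7 kcal/mol.

At B3LYP-D3(BJ)/def2-SVP the reaction energy of the tert-butyl member is -72.6 kcal/mol and that of the cyano member -72.5 kcal/mol, 0.1 kcal/mol from each other: no lower member is named.

The difference, the cyano member's reaction energy less the tert-butyl member's, is itself a reaction energy: that of a formal exchange, the cyano member's reaction run forwards and the tert-butyl member's run backwards.

The tert-butyl member's reaction energy shifts by -9.1 kcal/mol between B3LYP/def2-SVP and B3LYP-D3(BJ)/def2-SVP; the cyano member's shifts by -6.3 kcal/mol; with its sign, the difference is -2.7 kcal/mol before and +0.1 kcal/mol after the change, 2.8 kcal/mol apart.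

From 374 reactions of this class 545 pairs were formed and counted: 0.6 kcal/mol is the median size of a difference's change, 7.2 kcal/mol that of a reaction energy's shift; in eight pairs out of ten the change is 1.1 kcal/mol or less; 483 pairs can be ranked at B3LYP/def2-SVP, and at B3LYP-D3(BJ)/def2-SVP the ranking is unchanged in 462, reversed in none and lost, as too close, in 21; that count includes this pair.

Given a further pair from this class, the difference at B3LYP/def2-SVP serves as the estimate at B3LYP-D3(BJ)/def2-SVP, to within 1.1 kcal/mol eight times out of ten; in 462 of the 483 ranked pairs the lower member stays the same; one reaction energy alone shifts by 7.2 kcal/mol in the median, at least double the 0.6 kcal/mol of a difference; the counts compare one setting with the other and give no verdict on either level.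

This pair: a change of 2.8 kcal/mol in the difference, outside the 1.1 kcal/mol that covers eight pairs in ten; the cyano member lies lower at B3LYP/def2-SVP, while at B3LYP-D3(BJ)/def2-SVP no lower member can be named.

How often such an estimate holds was counted on some computed cases of the class; for further cases it may hold less often.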